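A: Here is the isopropoxy member as drawn: `CO[C:9]([O:1][CH2:8][C:5](OC(C)C)=[CH2:3])=[CH2:7]>>CO[C:9](=[O:1])[CH2:7][CH2:3][C:5](OC(C)C)=[CH2:8]`. C9 carries a methoxy group and is bonded to O1 and to the methylene carbon C7. C5 carries the isopropoxy group and stands between C8 and C3.

B: And the other member of the pair?

A: The dimethylcarbamoyl member is `CO[C:9](=[CH2:7])[O:1][CH2:8][C:5](C(=O)N(C)C)=[CH2:3]`. Its one change is the group on C5.

B: Where does C5 stand relative to the bonds that form and break?

A: In both members, C7-C3 forms and O1-C8 breaks. C5 is in neither of these bonds; it stands next to C3 on one side and next to C8 on the other. As drawn, C5-C3 and C9-C7 drop to single bonds and C8-C5 and C9-O1 rise to double bonds.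

B: What would one expect from the structures alone?

A: The forecaster reasoned that the breaking carbon-oxygen bond would leave the allyl fragment mildly cation-like. It argued that the central carbon would have almost no orbital coefficient in such a fragment, so the electronic effect of either group should be small.

B: What would be left to tell the two apart?

A: The forecaster expected the isopropoxy group to stabilise the reactant by conjugating with its double bond. It expected the dimethylcarbamoyl group to accept some electron density at the transition state. The forecaster concluded that the dimethylcarbamoyl member would have the lower barrier, and it guessed a size for the gap. Barriers are counted from the reactant at its lowest located minimum; unless something else is named they are given in electronic energy, in the gas phase, at ωB97M-V/def2-TZVP//B3LYP-D3(BJ)/def2-SVP. On the order of the two members, the blind forecast that the dimethylcarbamoyl member would have the lower barrier holds: the barrier in electronic energy above the reactant at its lowest located minimum at ωB97M-V/def2-TZVP//B3LYP-D3(BJ)/def2-SVP in the gas phase for the isopropoxy member, 29.6 kcal/mol, is higher than that for the dimethylcarbamoyl member, 21.8 kcal/mol. The blind forecast of 1.5 kcal/mol for the gap by which the dimethylcarbamoyl member would lie below the other, both barriers taken in electronic energy above the reactant at its lowest located minimum at ωB97M-V/def2-TZVP//B3LYP-D3(BJ)/def2-SVP in the gas phase, came out 6.3 kcal/mol too small.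

B: Stated from one member to the other?

A: The barrier in electronic energy above the reactant at its lowest located minimum at ωB97M-V/def2-TZVP//B3LYP-D3(BJ)/def2-SVP in the gas phase of the isopropoxy member lies 7.8 kcal/mol above that of the dimethylcarbamoyl member.

B: And at the level used for the geometries?

A: The barrier in electronic energy above the reactant at its lowest located minimum at B3LYP-D3(BJ)/def2-SVP in the gas phase for the isopropoxy member, 23.9 kcal/mol, is higher than that for the dimethylcarbamoyl member, 18.0 kcal/mol.

B: Now the transition states.

A: By bond order is meant the Wiberg bond order in the IAO basis, by charge the IAO charge, at B3LYP-D3(BJ)/def2-SVP. The transition state is early in both members, and the two members are about the same in the mean share of their change in bond order that the two forming and breaking bonds have made and the charge on C7, all at the transition state.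

B: C5 stands next to C3 and C8. What of the two bonds at those atoms, C7-C3 and O1-C8?

A: At the transition state of the isopropoxy member, C7-C3 is less advanced than O1-C8. At the transition state of the dimethylcarbamoyl member, O1-C8 and C7-C3 are about equally far along.

B: How evenly do they change?

A: The synchronicity at the transition state of the isopropoxy member, 0.65, is smaller than that at the transition state of the dimethylcarbamoyl member, 0.94.

B: Where does each step end?

A: The reaction energy in electronic energy between the separate, relaxed molecules of the two sides at ωB97M-V/def2-TZVP//B3LYP-D3(BJ)/def2-SVP in the gas phase for the dimethylcarbamoyl member, -39.1 kcal/mol, and that for the isopropoxy member, -38.2 kcal/mol, are about the same.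

B: What charges sit on the two atoms next to C5?

A: The charge on C3 at the transition state of the isopropoxy member, -0.27 e, is more negative than that at the transition state of the dimethylcarbamoyl member, -0.20 e. The charge on C8 at the transition state of the dimethylcarbamoyl member, -0.09 e, is more positive than that at the transition state of the isopropoxy member, -0.16 e.

B: Does the charge on C8 go along with the barrier here?

A: In this pair the lower barrier in electronic energy above the reactant at its lowest located minimum at ωB97M-V/def2-TZVP//B3LYP-D3(BJ)/def2-SVP in the gas phase goes with the less negative charge on C8 at the transition state.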